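The question: in the step drawn here, which bonds change between which atoms, what does each reacting atom bear, and what barrier does the calculation give for this step? In `C[CH:6]=[N+:7]=[N-:1]`, C6 bears a methyl group and one hydrogen and is bonded to N7, which carries the formal plus charge; N7 is bonded in turn to the terminal atom N1, which carries the formal minus charge and has no substituent. In `CN(C)[C:8]#[N:4]`, C8 bears a dimethylamino group, with both methyl groups on the amino nitrogen next to C8, and is joined by a triple bond to the terminal atom N4, which has no substituent. The product as drawn is `CN(C)[C:8]1=[N:4][N:1]=[N:7][C@H:6]1C`. As drawn, from left to right, this step is a 1,3-dipolar cycloaddition of a diazo compound to a nitrile.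

Two bonds form in the same step. C6-C8 joins the substituted carbon of the diazo compound to the nitrile carbon, and N1-N4 joins the terminal nitrogen of the diazo compound to the nitrile nitrogen. C6-N7 drops to a single bond. C8-N4 drops from a triple bond to a double bond. N7-N1 is drawn as a double bond on both sides of the arrow. At the saddle point the reacting atoms form a ring of five atoms. The product is new by the ring that C6-C8 and N1-N4 close: C6 now bears four different partners, namely hydrogen, the methyl group, N7 and C8, and is drawn as a stereocentre, C8 keeps its dimethylamino group, and the formal charges of N7 and N1 are gone.

Geometries from B3LYP-D3(BJ)/def2-SVP; on them electronic energies in the gas phase, barriers from the separated molecules. Between B3LYP-D3(BJ)/def2-SVP and B3LYP-D3(BJ)/def2-TZVP this step's barrier moves by +2.2 kcal/mol: from 18.3 kcal/mol to 20.5 kcal/mol. Its class, 47 steps computed alike, has a median of +3.2 kcal/mol for that change, with eight of ten from +2.3 kcal/mol to +7.0 kcal/mol: this step lies under the lower end of that span. Add the class's median to a barrier at B3LYP-D3(BJ)/def2-SVP: in eight of ten or more of these steps the sum lay within 3.8 kcal/mol of the barrier at B3LYP-D3(BJ)/def2-TZVP; on a next step of the class allow for as much. This step's own sum, 21.5 kcal/mol, misses its barrier at B3LYP-D3(BJ)/def2-TZVP by 1.0 kcal/mol: within the allowance; the allowance is the longer of the span's two sides, so a step beyond the span's nearer end can still lie within the allowance; without the median added the miss is 2.2 kcal/mol; this step is one of the 47 steps counted.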